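Let us begin with what our forecaster has on the board: the drawn structures, the bonds that change, the level and the medium, and no number from the calculation. We draw the same thing for ourselves: `c1ccc2c(occ2/[CH:5]=[N:9]/c2ccc(cc2)F)c1.C/[CH:7]=[CH:10]/[N:4]1[C@H]([C:2]([OH:6])=O)CCC1>>[C:2]([C@H]1/[N+:4](CCC1)=[CH:10]\[C@@H:7]([C@H:5]([NH:9]c1ccc(F)cc1)c1coc2c1cccc2)C)([O-:6])=O`. The step is an addition of a proline enamine to an imine.

We read the drawing slowly. In the substrate N9 and C5 are joined by a double bond. In the propanal proline enamine C7 and C10 are joined by a double bond, with N4 on C10 and a carboxylic acid group on the ring. H6 is bonded to O6 in the reactants and to N9 in the product. Two bonds form, C5-C7 and N9-H6, and H6-O6 breaks. C10-C7 falls to a single bond, N9-C5 drops to a single bond, and N4-C10 becomes double. The product carries a positive charge on N4 and a negative charge on O6. What stays hidden from the forecaster is every energy and every distance.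

So what would one reason from these pictures alone? The forecaster reasoned that the partners would be well organised, with a strong contact between O6-H6 and N9. It thought this organisation would keep the barrier down. It argued that the gas phase would offer no stabilisation for the separating charges of the iminium carboxylate. It thought the bound partners would lie low in energy. The forecaster reasoned that the benzofuranyl group would donate electrons into C5 and lower its electrophilicity. It judged that the fluoroaryl group on N9 would offset this only slightly.

The proton is the other question. The forecaster reasoned that attack at C5 would make N9 strongly basic, since N9 would take on anilide character. It expected the proton to be moving at the transition state. The forecaster reasoned that N9 would not have fully gained its charge, and that a poorly stabilised carboxylate in the gas phase would hold the proton back on O6. It expected H6-O6 to be stretched clearly beyond its normal length, with N9-H6 the longer of the two and the proton short of the midpoint.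

Now we turn to the calculation. A neural network potential named OrbMol v2 gave the structures and energies. Barriers start from the complex of the two partners, in gas-phase electronic energy. Reactant and product stand side by side with a reaction energy of 0.1 kcal/mol, between the minima at either end. For the height of the step, the calculation gives a 20.0 kcal/mol barrier; the blind forecast of 14.0 kcal/mol for the barrier proved 6.0 kcal/mol too low. A single arrangement and conformer of the partners was followed, and a lower one is not ruled out.

Next comes the carbon-carbon contact. The optimised saddle point has C5-C7 at 2.21 Å at the saddle, and the product has C5-C7 measuring 1.57 Å in the path's last minimum. GFN2-xTB provided the Wiberg bond orders. The saddle point carries a C5-C7 bond order of 0.33 at the saddle point. Around the reacting centres we write down a C10-C7 bond order of 1.43, an N4-C10 bond order of 1.38 and an N9-C5 bond order of 1.34. The carboxyl group gets its own line, with an O6-C2 bond order of 1.42.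

We come to the proton, on its O6 side. The reactant has an H6-O6 distance of 0.97 Å in the path's first minimum. The saddle point shows an H6-O6 bond order of 0.10 at the transition state and an H6-O6 distance of 1.62 Å in the transition structure. The forecast of 1.15 Å for H6-O6 came out 0.47 Å too short.

On the N9 side, the product has N9-H6 of length 1.02 Å at the product end. The saddle point shows an N9-H6 bond order of 0.78 at the transition state and an N9-H6 distance of 1.05 Å in the transition state. The forecast of 1.38 Å for N9-H6 ended up 0.33 Å too long. The potential was trained to match ωB97M-V with def2-TZVPD. A fit to DFT on steps of this kind lowered the energy of the saddle point by three tenths of a kcal/mol. Zero-point energy is left out of the electronic energies, while a hydrogen moves in this step.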